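Read as drawn, the reaction `FC(F)(F)c1cccc(/[CH:6]=[CH:3]/[CH2:5][B:4]2OCCO2)c1>>FC(F)(F)c1cccc([C@@H:6]([CH:3]=[CH2:5])[B:4]2OCCO2)c1` has an aryl ring on one end of a carbon-carbon double bond and a boron-bearing methylene group next to the other end. As drawn, from left to right, this step is a 1,3-borotropic shift of an allylboron compound.

The atoms that react are B4, C5, C3 and C6, and they form a chain in the reactant. C6 bears one hydrogen and the aryl ring, a phenyl ring with a trifluoromethyl group meta to the chain. C3 bears one hydrogen and is joined to C6 by the double bond, drawn trans, with the aryl ring and C5 on opposite sides. C5 is a methylene carbon, singly bonded to C3 and to B4. Besides C5, B4 bears two oxygen atoms. The boron ester is a five-membered ring of one boron, two oxygen and two carbon atoms, and the drawings show it intact on both sides of the arrow. The aryl ring is likewise intact on both sides.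

Four bonds change between the labelled atoms. B4-C6 forms and B4-C5 breaks. C5-C3 rises to a double bond, and C3-C6 drops to a single bond. Each carbon of the chain keeps its hydrogens: two on C5, one on C3, one on C6.

In the product, C5 is a methylene end that carries no boron, and C6 bears hydrogen, the aryl ring, B4 and the vinyl carbon C3, four different groups, with its configuration drawn as a defined stereocentre.

Electronic energies in the gas phase, barriers from the reactant at its lowest located minimum; both levels on geometries from B3LYP-D3(BJ)/def2-SVP. This step's barrier is 41.9 kcal/mol at B3LYP-D3(BJ)/def2-SVP and 40.5 kcal/mol at ωB97M-V/def2-TZVP: it moves by -1.4 kcal/mol. Among the 49 steps of its class computed alike the median move is -1.6 kcal/mol; between -2.9 kcal/mol and -0.7 kcal/mol lie eight of ten: this step lies inside that span. What to allow for on a next step of this class computed alike: 1.3 kcal/mol around the barrier at B3LYP-D3(BJ)/def2-SVP with the class's median added, as in eight of ten or more of these steps. This step's own sum, 40.3 kcal/mol, misses its barrier at ωB97M-V/def2-TZVP by 0.2 kcal/mol: within the allowance; taken as it is, the barrier at B3LYP-D3(BJ)/def2-SVP misses that at ωB97M-V/def2-TZVP by 1.4 kcal/mol; this step is one of the 49 steps counted.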